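Start with what is drawn: `c1ccc(C[C@H]2C[C@H:3]3[CH:6]=[CH:1][C@@H:2]2[N:8]=[N:7]3)cc1>>c1ccc(C[C@H]2C[CH:3]=[CH:6][CH:1]=[CH:2]2)cc1.[N:7]#[N:8]`. C2 carries the ring carbon that bears the benzyl group, and C3 carries a ring methylene. C2 is also joined to C1, C3 is also joined to C6, and C1 and C6 share the alkene. A bridge of two nitrogens, N7-N8, spans C2 and C3. Two bonds break, C3-N7 and N8-C2. In the drawn product C3-C6 rises to a double bond, C2-C1 rises to a double bond, and C1-C6 drops to a single bond, while the two nitrogens leave as dinitrogen.

The step drawn here, read from left to right, is a retro-Diels-Alder loss of dinitrogen from the bicyclic adduct of an azine and an alkene.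

What has to be known before anyone quotes a barrier for this step? Which kind of energy is meant, and does that choice move the figure? The convention comes first. Unless something else is named, an energy here is an electronic energy at ωB97M-V/def2-TZVP on geometries from B3LYP-D3(BJ)/def2-SVP in the gas phase, and a barrier is counted from the reactant at its lowest located minimum. For the saddle point, the calculation finds an 11.8 kcal/mol barrier above the reactant at its lowest located minimum, in electronic energy at ωB97M-V/def2-TZVP//B3LYP-D3(BJ)/def2-SVP in the gas phase.

What changes once the vibrations are counted? Zero-point energy is the first term to ask about, and it brings a 10.0 kcal/mol barrier above the reactant at its lowest located minimum, in electronic energy with zero-point energy at ωB97M-V/def2-TZVP//B3LYP-D3(BJ)/def2-SVP in the gas phase. Is the thermal term of any weight? Enthalpy comes with a 10.2 kcal/mol barrier above the reactant at its lowest located minimum, in enthalpy at ωB97M-V/def2-TZVP//B3LYP-D3(BJ)/def2-SVP in the gas phase. And the free energy? The harmonic treatment has a 10.1 kcal/mol barrier above the reactant at its lowest located minimum, in free energy (harmonic, 1 atm) at ωB97M-V/def2-TZVP//B3LYP-D3(BJ)/def2-SVP in the gas phase.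

How much rests on the handling of soft vibrations? The treatment of low modes after Grimme places each vibration's entropy between that of a harmonic oscillator and that of a free rotor, the softer the vibration the closer to the rotor, and leaves zero-point energy and enthalpy harmonic. With it, the saddle point stands at a 10.0 kcal/mol barrier above the reactant at its lowest located minimum, in free energy (low modes after Grimme, 1 atm) at ωB97M-V/def2-TZVP//B3LYP-D3(BJ)/def2-SVP in the gas phase.

The standard state remains to be tested. Does it move anything? Harmonic vibrations then give a 10.1 kcal/mol barrier above the reactant at its lowest located minimum, in free energy (harmonic, 1 M) at ωB97M-V/def2-TZVP//B3LYP-D3(BJ)/def2-SVP in the gas phase. The low-mode treatment gives a 10.0 kcal/mol barrier above the reactant at its lowest located minimum, in free energy (low modes after Grimme, 1 M) at ωB97M-V/def2-TZVP//B3LYP-D3(BJ)/def2-SVP in the gas phase.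

Where does the step lead past the saddle point? The step has a reaction energy between the minima at the two ends of the path, in electronic energy at B3LYP-D3(BJ)/def2-SVP in the gas phase that comes to -37.8 kcal/mol. The step shows a reaction energy between the minima at the two ends of the path, in electronic energy at ωB97M-V/def2-TZVP//B3LYP-D3(BJ)/def2-SVP in the gas phase that comes to -39.8 kcal/mol.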